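The question is this: when the dimethoxyboryl group of a cyano-substituted cyclopentadiene shifts to a neighbouring ring carbon, which of the two possible shifts has the lower barrier, and what sets the two transition states apart?

The reactant is `CO[B:4](OC)[C@@H:7]1[CH:9]=[CH:8][CH:3]=[C:2]1C#N`. Its ring holds five carbons: C7, C9, C8, C3 and C2. The dimethoxyboryl group sits on C7, the one saturated ring carbon, which also bears a hydrogen. The ring neighbours of C7 are C9 and C2. C9 bears a hydrogen, and C2 bears the cyano group. The drawn double bonds are C9-C8 and C3-C2, and they make up a diene with C9 and C2 at its ends. Boron can move to either end, and that is the fork.

The shift away from the group is `CO[B:4](OC)[C@@H:7]1[CH:9]=[CH:8][CH:3]=[C:2]1C#N>>CO[B:4](OC)[C@H:9]1[CH:7]=[C:2](C#N)[CH:3]=[CH:8]1`. B4-C9 forms and B4-C7 breaks. C7-C2 rises to a double bond, C8-C3 rises to a double bond, C9-C8 drops to a single bond and C3-C2 drops to a single bond. The product, `CO[B:4](OC)[C@@H:9]1[CH:8]=[CH:3][C:2](C#N)=[CH:7]1`, has boron on C9 and keeps the cyano group on C2, a ring carbon of the new diene.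

The shift onto the substituted carbon is `CO[B:4](OC)[C@@H:7]1[CH:9]=[CH:8][CH:3]=[C:2]1C#N>>CO[B:4](OC)[C@:2]1(C#N)[CH:7]=[CH:9][CH:8]=[CH:3]1`. B4-C2 forms and B4-C7 breaks. C7-C9 rises to a double bond, C3-C8 rises to a double bond, C2-C3 drops to a single bond and C8-C9 drops to a single bond. The product, `CO[B:4](OC)[C:2]1(C#N)[CH:7]=[CH:9][CH:8]=[CH:3]1`, has boron and the cyano group on the same ring carbon, C2, which is now saturated.

From the structures one would expect a transition state with the boron bridging the two termini above the ring. The forecaster reasoned that such a transition state would carry some of the character of its product. Shifting onto C2 would take the cyano group out of conjugation with the diene, and the transition state should already pay part of that price. A carbon bearing both groups should also bring a penalty, and its new bond to boron should be weaker than one to an unsubstituted carbon. The forecaster argued that the cyano group could give some electronic help at C2 along that route. The forecaster judged that this help would be smaller than the lost conjugation and the penalty at the substituted carbon. The forecaster expected that the shift away from the group would have the lower barrier, and that a gap of a stated size would separate the two.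

Energies are given in electronic energy at ωB97M-V/def2-TZVP//B3LYP-D3(BJ)/def2-SVP in the gas phase, unless something else is named, and a barrier is counted from the reactant at its lowest located minimum. The blind forecast that the shift away from the group path would have the lower barrier holds: the barrier in electronic energy above the reactant at its lowest located minimum at ωB97M-V/def2-TZVP//B3LYP-D3(BJ)/def2-SVP in the gas phase on the shift onto the substituted carbon path, 18.3 kcal/mol, is higher than that on the shift away from the group path, 15.6 kcal/mol. On the size of the gap, the blind forecast of 3.0 kcal/mol for the gap by which the shift away from the group path would lie below the other, both barriers taken in electronic energy above the reactant at its lowest located minimum at ωB97M-V/def2-TZVP//B3LYP-D3(BJ)/def2-SVP in the gas phase, came out 0.3 kcal/mol too large, which counts as a hit. In the calculation, the barrier in electronic energy above the reactant at its lowest located minimum at ωB97M-V/def2-TZVP//B3LYP-D3(BJ)/def2-SVP in the gas phase of the shift onto the substituted carbon path lies 2.7 kcal/mol above that of the shift away from the group path. The shift away from the group path is favoured over the shift onto the substituted carbon path, of the paths computed.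

The second part of the question concerns the transition states themselves. Bond orders are Wiberg bond orders in the IAO basis and charges are IAO charges, at B3LYP-D3(BJ)/def2-SVP. Both saddle points can be placed along their paths: on average the two forming and breaking bonds stand at 51% of their change in bond order at the transition state of the shift away from the group path, and on average the two forming and breaking bonds stand at 56% of their change in bond order at the transition state of the shift onto the substituted carbon path. The transition state is central in both paths. Around the boron and the carbon it leaves, the two paths are about the same in the charge on B4, the charge on C7 and the synchronicity, all at the transition state. The atom that receives boron is C9 in one path and C2 in the other. The calculation places -0.19 e on C9 at the transition state of the shift away from the group path and -0.11 e on C2 at the transition state of the shift onto the substituted carbon path. Turning to the products, the reaction energy in electronic energy between the separate, relaxed molecules of the two sides at ωB97M-V/def2-TZVP//B3LYP-D3(BJ)/def2-SVP in the gas phase on the shift away from the group path, 2.6 kcal/mol, is lower than that on the shift onto the substituted carbon path, 6.8 kcal/mol. Finally, the barrier in electronic energy above the reactant at its lowest located minimum at B3LYP-D3(BJ)/def2-SVP in the gas phase on the shift away from the group path, 16.2 kcal/mol, is lower than that on the shift onto the substituted carbon path, 18.9 kcal/mol.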